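Start with what is drawn. The reactant `O=[C:4]1[CH2:9][C:1](c2ccc(Br)cc2)=[CH:5][CH2:6][O:7]1` is a six-membered ring holding one ester group. C4 is the carbonyl carbon of that group, bonded to the ring oxygen O7 and to the methylene C9. C1 carries the bromophenyl group and is double-bonded to C5, and the methylene C6 ties C5 to O7. The products are carbon dioxide, `O=[C:4]=[O:7]`, and the diene `[CH2:6]=[CH:5][C:1](=[CH2:9])c1ccc(Br)cc1`. Two bonds break, C9-C4 and C6-O7. In the same step C9-C1 rises to a double bond, C5-C6 rises to a double bond, O7-C4 rises to a double bond and C1-C5 drops to a single bond.

Four things have to be known, and the drawing settles none of them: how many stages the path has, how high it climbs, which breaking bond moves first, and where the transition state lies. A forecaster who saw only the structures would answer as follows. The forecaster reasoned that the ring should open in one concerted pericyclic event with no intermediate. The path should then run in one stage. The barrier was expected to pay for two stretched sigma bonds while the new pi bonds would be only partly formed. The aryl group on C1 was expected to help by delocalizing the character that C1 would develop as C9-C4 lengthened, but that premise is mistaken: it is breaking C6-O7, not C9-C4, that can put charge or radical character on C1. The forecaster reasoned that C6-O7 should change sooner than C9-C4 because the polar carbon-oxygen bond should be the weaker one. The forecaster expected the transition state to be late because the diene and carbon dioxide should lie above the ring in electronic energy.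

Each of those claims needs a number, and a number needs its ground rules. What follows is electronic energy at B3LYP-D3(BJ)/def2-SVP in the gas phase wherever nothing else is named, with each barrier counted from the minimum at the reactant end of the path. The bond orders are of Wiberg's kind, in the IAO basis and the charges are IAO charges.

The first thing to inspect is the pair of breaking bonds on the ascent: how long are they, and how much bond order remains? At 25% of the stretch of the path in which the bonds change the electronic energy at B3LYP-D3(BJ)/def2-SVP in the gas phase is 27.8 kcal/mol above the minimum at the reactant end of the path, with C9-C4 at 1.56 Å (bond order 0.89), C6-O7 at 1.92 Å (0.63).

How much does the whole passage cost? The climb comes out as a 36.1 kcal/mol barrier in electronic energy above the minimum at the reactant end of the path at B3LYP-D3(BJ)/def2-SVP in the gas phase. Beside it stands a 41.6 kcal/mol barrier in electronic energy above the minimum at the reactant end of the path at ωB97M-V/def2-TZVP//B3LYP-D3(BJ)/def2-SVP in the gas phase. On the height, the blind forecast of 45.0 kcal/mol for the barrier in electronic energy above the minimum at the reactant end of the path at B3LYP-D3(BJ)/def2-SVP in the gas phase lies 8.9 kcal/mol over the calculated value.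

A height leaves the place open. Where along the path does the transition state stand? The transition state comes at 51% of the stretch of the path in which the bonds change. As to its position, the blind forecast that the transition state would be late does not hold: judged by how far the bond changes have come, the transition state is central.

Do the two breaking bonds change together, or one after the other? A sceptic asks for the point at which each is midway. C6-O7 is half changed at 37% of the stretch of the path in which the bonds change, and C9-C4 is half changed at 63% of that stretch. C6-O7 is further along than C9-C4 at the transition state. Turning to the sequence: the blind forecast that C6-O7 would change before C9-C4 along the path holds: along the path C9-C4 lags behind C6-O7.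

Now look at the same two bonds on the product side of the transition state. At 76% of the stretch of the path in which the bonds change the electronic energy at B3LYP-D3(BJ)/def2-SVP in the gas phase is 28.1 kcal/mol above the minimum at the reactant end of the path, with C9-C4 at 2.02 Å (bond order 0.29), C6-O7 at 2.44 Å (0.06).

One question remains: how many stages does the path between its two ends have? The blind forecast that the path would run in one stage holds: the path has a single stage.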